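`[H]/[N:7]=[C:2]([O:8]C)/[CH:6]=[C:3](/C)N`

The bond C3-O8 has to be made and the bond C2-O8 has to be broken in the step `[H]/[N:7]=[C:2]([O:8]C)/[CH:6]=[C:3](/C)N>>C[O:8][C:3](C)(N)[CH:6]=[C:2]=[NH:7]`. The class of this step gathers steps that start from one molecule, drawn from two public data sets and recomputed at one level, in each of which, as here, a carbon-oxygen bond forms, a carbon-oxygen bond breaks, a carbon-carbon single bond becomes a double bond and a carbon-carbon double bond becomes a single bond. Of a structure only the changing bonds, and which of them have an atom in common, decide on membership; 10 non-hydrogen atoms is the largest member's size. The reactant is an open chain of three carbon atoms, C2, C6 and C3, with a single bond between C2 and C6 and a double bond between C6 and C3. C2 is the carbon of an imine unit: it carries a double bond to N7, which bears one hydrogen, and a single bond to O8, which bears a methyl group. C6 bears one hydrogen. C3 bears a methyl group and an amino group, and it has no bond to oxygen in the reactant. C3-C6 drops to a single bond and C2-C6 rises to a double bond. In the product C3 is a saturated carbon that bears the methoxy group through the new bond to O8, and C2 bears no substituent and stands in a chain of two cumulated double bonds, one to C6 and one to N7. Four of the five labelled atoms form a ring at the saddle point, and the fifth lies outside it. Measured from the minimum at the reactant end of the path, the two barriers share one level, B3LYP-D3(BJ)/def2-SVP, which also gave geometries and harmonic frequencies; the gas counts as ideal, 1 atm, 298.15 K; in this class one molecule passes through the saddle point. A Gibbs free energy of activation adds to the electronic barrier the changes in zero-point energy, thermal enthalpy and, times minus the temperature, entropy. A correction of -2.3 kcal/mol leads from this step's barrier of 58.4 kcal/mol in electronic energy to 56.1 kcal/mol in free energy. The class is counted over 284 steps: their median correction is -2.2 kcal/mol, and four in five of them fall between -3.3 kcal/mol and -0.7 kcal/mol; the step told here lies inside that range. Taking 2.2 kcal/mol off the electronic barrier of each of these steps gave the one in free energy to within 1.5 kcal/mol in at least four cases in five: the margin to keep. The rule's answer for this step is 56.2 kcal/mol, the calculated barrier 56.1 kcal/mol; they part by 0.1 kcal/mol: inside the margin.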